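`[CH2:7]=[N+:6]=[N-:9].CCOC(=O)[C:3]1=[CH:4]CCCC1`

Five atoms make up the ring in which the bonds change: C7, N6 and N9 of the diazo compound, and C3 and C4 of the alkene. The reaction as drawn is `[CH2:7]=[N+:6]=[N-:9].CCOC(=O)[C:3]1=[CH:4]CCCC1>>CCOC(=O)[C@:3]12CCCC[C@H:4]1[CH2:7][N:6]=[N:9]2`. The step drawn here, read from left to right, is a 1,3-dipolar cycloaddition of a diazo compound to an alkene.

In the diazo compound, a chain of three atoms runs from the methylene carbon C7 through N6, which bears the formal positive charge, to the terminal nitrogen N9, which bears the formal negative charge. In the alkene, C3 and C4 are joined by the double bond of a six-membered ring; C3 carries the ester group, and C4 carries one hydrogen. The remaining four carbons of that ring keep their bonding as drawn, and so does the ethyl ester. Two bonds form: C7-C4 joins the methylene carbon to the ring carbon with the hydrogen, and N9-C3 joins the terminal nitrogen to the ring carbon with the ester group. C4-C3 drops to a single bond, and C7-N6 drops to a single bond. The product as drawn has a new five-membered ring, which holds C7, N6, N9, C3 and C4 and shares one edge with the six-membered ring. N6 and N9 are joined by a double bond there and carry no formal charge. Both C3 and C4 are stereocentres in the product as drawn.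

The setting, unless another is named: electronic energy, B3LYP-D3(BJ)/def2-SVP, the gas phase, with a barrier measured from the complex of the two partners. Bond orders are Wiberg bond orders in the IAO basis.

Along the path, the two contacts to watch are C7-C4 and N9-C3. Look at these two pairs of atoms: 1% of the way along the stretch of the path in which the bonds change, the electronic energy at B3LYP-D3(BJ)/def2-SVP in the gas phase lies 8.1 kcal/mol above the complex of the two partners; C7-C4 measures 2.60 Å (bond order 0.07), N9-C3 measures 2.74 Å (0.03).

Where does the transition state lie? The transition state comes at 34% of the stretch of the path in which the bonds change. How far have the bond changes come there? Judged by how far the bond changes have come at the transition state, 33% on average (under 40% early, over 60% late), the transition state is early; the per cent of the stretch says where it lies on the way, which is another measure. The transition state is s-cis: the non-reacting carbonyl group on C3 has its oxygen on the same side of its bond to C3 as the double bond C4-C3.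

How high is the barrier? The calculation gives a barrier of 17.4 kcal/mol above the complex of the two partners, in electronic energy at B3LYP-D3(BJ)/def2-SVP in the gas phase, and beside it stands a barrier of 19.2 kcal/mol above the complex of the two partners, in electronic energy at ωB97M-V/def2-TZVP//B3LYP-D3(BJ)/def2-SVP in the gas phase. The path runs in one stage.

Beyond the barrier, C7-C4 and N9-C3 are again the bonds to read: 76% of the way along the stretch of the path in which the bonds change, the electronic energy at B3LYP-D3(BJ)/def2-SVP in the gas phase lies 3.0 kcal/mol below the complex of the two partners; C7-C4 measures 1.58 Å (bond order 0.93), N9-C3 measures 2.01 Å (0.61). At 76% of that stretch the path is not yet at its end: the energy there lies 17.7 kcal/mol above the minimum at the product end of the path. The calculation gives a reaction energy of -20.7 kcal/mol between the minima at the two ends of the path, in electronic energy at B3LYP-D3(BJ)/def2-SVP in the gas phase. This step's reaction energy is better taken from ωB97M-V/def2-TZVP, which on the same geometries gives -28.9 kcal/mol.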